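In the reactant `C[Si](C)(C)C[C:3]([S:7][CH2:8][CH:2]=[CH2:6])=[CH2:1]` the sulfur atom S7 links two unsaturated units. On one side stands the vinyl unit, in which C3 carries the terminal methylene C1 and a trimethylsilylmethyl group. On the other side stands the allyl unit, running from C8 through C2 to the terminal methylene C6. In the product `C[Si](C)(C)C[C:3](=[S:7])[CH2:1][CH2:6][CH:2]=[CH2:8]` the atoms are joined differently. C1-C6 forms and S7-C8 breaks. C3-S7 rises to a double bond, as does C8-C2. C1-C3 drops to a single bond, and so does C2-C6. The reacting atoms form a ring of six atoms at the transition state, in the boat shape.

From the structures one would expect a single pericyclic barrier with no intermediate. The forecaster reasoned that the sulfur-carbon single bond to be broken is weak and long, so that the cyclic arrangement should be reached more easily than with oxygen. The forecaster thought that the silyl-bearing group on C3 would take a small amount off the barrier. The forecaster argued that the boat shape should cost extra energy against a chair, and it reasoned that this penalty would come on top of the chair value. For the reaction energy, the forecaster judged the new carbon-sulfur double bond to be weak beside a carbonyl, so that the step should release only a small amount of energy.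

A convention comes before any energy: what follows is electronic energy at ωB97M-V/def2-TZVP on geometries from B3LYP-D3(BJ)/def2-SVP in the gas phase wherever nothing else is named, with each barrier counted from the reactant at its lowest located minimum. The calculation finds a barrier of 31.2 kcal/mol in electronic energy above the reactant at its lowest located minimum at ωB97M-V/def2-TZVP//B3LYP-D3(BJ)/def2-SVP in the gas phase. On the height of this saddle point, the blind forecast of 31.0 kcal/mol for the barrier in electronic energy above the reactant at its lowest located minimum at ωB97M-V/def2-TZVP//B3LYP-D3(BJ)/def2-SVP in the gas phase was 0.2 kcal/mol too low, which counts as a hit. Between the two sides lies a reaction energy of -7.3 kcal/mol in electronic energy between the separate, relaxed molecules of the two sides at ωB97M-V/def2-TZVP//B3LYP-D3(BJ)/def2-SVP in the gas phase. The blind forecast of -6.0 kcal/mol for the reaction energy in electronic energy between the separate, relaxed molecules of the two sides at ωB97M-V/def2-TZVP//B3LYP-D3(BJ)/def2-SVP in the gas phase was 1.3 kcal/mol too high, which counts as a hit.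

The same saddle point can be quoted with other numbers: with the saddle point and the minima on both sides kept as optimised at B3LYP-D3(BJ)/def2-SVP, the barrier in electronic energy above the reactant at its lowest located minimum in the gas phase comes to 23.4 kcal/mol at B3LYP-D3(BJ)/def2-SVP, 27.6 kcal/mol at M06-2X/6-31G(d), 30.0 kcal/mol at ωB97X-D/def2-SVP, 31.5 kcal/mol at ωB97X-D/def2-TZVP and 31.2 kcal/mol at ωB97M-V/def2-TZVP. Each shift is counted against the level of the geometry. Set against B3LYP-D3(BJ)/def2-SVP, M06-2X/6-31G(d)//B3LYP-D3(BJ)/def2-SVP raises the barrier, counted from the reactant at its lowest located minimum, by 4.1 kcal/mol, both in electronic energy in the gas phase. Set against B3LYP-D3(BJ)/def2-SVP, ωB97X-D/def2-SVP//B3LYP-D3(BJ)/def2-SVP raises the barrier, counted from the reactant at its lowest located minimum, by 6.5 kcal/mol, both in electronic energy in the gas phase. Set against B3LYP-D3(BJ)/def2-SVP, ωB97X-D/def2-TZVP//B3LYP-D3(BJ)/def2-SVP raises the barrier, counted from the reactant at its lowest located minimum, by 8.0 kcal/mol, both in electronic energy in the gas phase.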